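Start with the drawings. Both reactions use the same brominated diene, `[CH2:6]=[CH:9][C:4](=[CH2:2])Br`, with the bromine on C4, and each brings an aldehyde. The methyl member uses `C[CH:1]=[O:5]` and the cyclopropyl member uses `[O:5]=[CH:1]C1CC1`. The one change is the group on C1, the carbonyl carbon, and C1 is an atom that gains a bond. C6-C1 forms and C2-O5 forms, and the reacting atoms make a ring of six atoms at an exo transition state. In the drawn product C9-C4 rises to a double bond, while C6-C9, C4-C2 and C1-O5 each drop to a single bond.

A forecaster looking only at the structures would ask what each group does to C1. The forecaster reasoned that a cyclopropyl ring would donate to the neighbouring carbonyl through its bent ring bonds more strongly than a methyl group. It reasoned that this would dull the carbonyl carbon and should raise the barrier. The forecaster also thought that the cyclopropyl group would need room beside the hydrogens on C6 as the new bond to C1 forms. The forecaster expected the methyl member to have the lower barrier, and it guessed a size for the gap.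

Energies are given in electronic energy at ωB97M-V/def2-TZVP//B3LYP-D3(BJ)/def2-SVP in the gas phase, unless something else is named, and a barrier is counted from the separated molecules. The blind forecast that the methyl member would have the lower barrier holds: the barrier in electronic energy above the separated molecules at ωB97M-V/def2-TZVP//B3LYP-D3(BJ)/def2-SVP in the gas phase for the methyl member, 28.8 kcal/mol, is lower than that for the cyclopropyl member, 30.8 kcal/mol. On the size of the gap, the blind forecast of 1.2 kcal/mol for the gap by which the methyl member would lie below the other, both barriers taken in electronic energy above the separated molecules at ωB97M-V/def2-TZVP//B3LYP-D3(BJ)/def2-SVP in the gas phase, came out 0.8 kcal/mol too small, which counts as a hit. Read from one member to the other, the barrier in electronic energy above the separated molecules at ωB97M-V/def2-TZVP//B3LYP-D3(BJ)/def2-SVP in the gas phase of the methyl member lies 2.0 kcal/mol below that of the cyclopropyl member.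

Now the transition states. The group sits on C1. The bond to ask about next is C6-C1, and then C2-O5. The charges are IAO charges and the bond orders are of Wiberg's kind, in the IAO basis, at B3LYP-D3(BJ)/def2-SVP. Set side by side, the two members are about the same in the share of its change in bond order that C6-C1 has made, the share of its change in bond order that C2-O5 has made, the charge on C6, the charge on C2, the charge on C1 and the charge on O5, all at the transition state. At the transition state of the cyclopropyl member, C6-C1 and C2-O5 are about equally far along. Along the path, the transition state is central in both members.

The step ends at the six-membered rings `C[C@H]1CC=C(Br)CO1` and `BrC1=CC[C@@H](C2CC2)OC1`. For these two ends of the reaction, the reaction energy in electronic energy between the separate, relaxed molecules of the two sides at ωB97M-V/def2-TZVP//B3LYP-D3(BJ)/def2-SVP in the gas phase for the cyclopropyl member, -25.5 kcal/mol, is higher than that for the methyl member, -28.2 kcal/mol. Beside the first pair of barriers stands a second pair: the barrier in electronic energy above the separated molecules at B3LYP-D3(BJ)/def2-SVP in the gas phase for the methyl member, 23.5 kcal/mol, is lower than that for the cyclopropyl member, 26.0 kcal/mol.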